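Which new bond is out in front when this pair reacts: `FC(F)(F)[C:1]#[N+:3][O-:6].N#CC[N:8]=[CH2:9]>>N#CC[N:8]1[C:1](C(F)(F)F)=[N:3][O:6][CH2:9]1`?

As drawn, from left to right, this step is a 1,3-dipolar cycloaddition of a nitrile oxide to an imine.

Let us read the drawing before anything else. Partner A is `[O-:6][N+:3]#[C:1]C(F)(F)F`, which bears C1, N3 and O6, and partner B is `[CH2:9]=[N:8]CC#N`, which bears N8 and C9. Two bonds form, C1-N8 and O6-C9, and they close a five-membered ring through N8, C1, N3, O6 and C9. The triple bond C1-N3 becomes a double bond, and N8-C9 drops to a single bond. The trifluoromethyl group stands on C1, right at one of the new bonds, while the cyanomethyl group stands on N8, at the same bond's other end. C9 is a bare methylene end. That leaves us with several open questions. How long are the new bonds at the saddle point? How far has each one come? Which partner gives electrons? What does it cost to bend each partner into shape?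

We begin with the geometry. The saddle point has a single imaginary frequency of 407i cm-1, and the optimised structure shows lengths of 1.96 Å for C1-N8 and 2.66 Å for O6-C9 at the transition state. For comparison, the finished ring has C1-N8 at 1.39 Å at the product end of the path and O6-C9 at 1.42 Å.

To judge progress, we need a yardstick. By bond order is meant the Wiberg bond order in the IAO basis, by charge the IAO charge, at B3LYP-D3(BJ)/def2-SVP. The saddle point carries a C1-N8 bond order of 0.36 at the transition state and an O6-C9 bond order of 0.13. Put as progress, C1-N8 stands at 32% of its change in bond order, and O6-C9 stands at 14% of its change in bond order. Along the path O6-C9 lags behind C1-N8. The path runs in two stages through a single transition state, with no minimum between them. As for its place on the path, the transition state is early, and the two forming bonds have made 23% of their change in bond order on average at the transition state.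

Now the direction of electron flow. Partner B has given up 0.15 e of charge at the transition state, and partner A has taken up 0.15 e of charge at the transition state.

Next come the energies. Barriers are counted from the complex of the two partners; unless something else is named they are given in free energy (harmonic, 1 atm), in the gas phase, at M06-2X/def2-TZVP//B3LYP-D3(BJ)/def2-SVP. For the cost of bending, the two partners compare like this: the electronic distortion energy of partner B at B3LYP-D3(BJ)/def2-SVP in the gas phase, 0.6 kcal/mol, is smaller than that of partner A, 17.6 kcal/mol. Beside those costs stands an electronic interaction energy of -11.8 kcal/mol between the two distorted partners at the transition state at B3LYP-D3(BJ)/def2-SVP in the gas phase.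

So how high is the climb? The calculation gives a barrier in free energy (harmonic, 1 atm) above the complex of the two partners at M06-2X/def2-TZVP//B3LYP-D3(BJ)/def2-SVP in the gas phase that comes to 20.2 kcal/mol.

And where does the step end? The ring closes with a reaction energy in free energy (harmonic, 1 atm) between the minima at the two ends of the path at M06-2X/def2-TZVP//B3LYP-D3(BJ)/def2-SVP in the gas phase that comes to -33.1 kcal/mol.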